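`C/[N:1]=[N+:6](\C)[N-:2]C(=O)C(F)F.FC(F)(F)[C:3]#[CH:5]>>C[N:1]1[N:6](C)[N:2](C(=O)C(F)F)[CH:5]=[C:3]1C(F)(F)F`

`C/[N:1]=[N+:6](\C)[N-:2]C(=O)C(F)F.C[C:3]#[CH:5]>>C[N:1]1[N:6](C)[N:2](C(=O)C(F)F)[CH:5]=[C:3]1C`

Taken from left to right as drawn, the one reaction is a 1,3-dipolar cycloaddition of an azimine to an alkyne and so is the other.

Both reactions share one partner on the left-hand side, the azimine, a chain of the three nitrogen atoms N1, N6 and N2. N1 carries a methyl group and a double bond to N6, N6 carries a methyl group and the formal positive charge, and N2 carries a difluoroacetyl group and the formal negative charge. The second partner on the left-hand side is a terminal alkyne, in which C5 bears a hydrogen atom and a triple bond to C3. The right-hand side of each reaction is one neutral molecule with a ring of five atoms, running N1, N6, N2, C5, C3 and closing on N1. It has two bonds that the left-hand side lacks: N1-C3 and N2-C5. No bond is gone outright: N1-N6 drops to a single bond, C3-C5 drops to a double bond, and the formal charges on N6 and N2 are gone.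

The one group that is changed stands on C3: a trifluoromethyl group in the trifluoromethyl member, a methyl group in the methyl member. On the left-hand side it sits directly on an alkyne carbon whose bonds change. On the right-hand side it sits on that same atom, now a ring carbon and one end of the new bond N1-C3. C5, one end of N2-C5, is the neighbour of C3, which places the group next to that second new bond.

What is compared throughout is the electronic reaction energy in the gas phase; at neither level is a structure relaxed again: reactants and products stand as optimised at B3LYP-D3(BJ)/def2-SVP; either member's reaction energy is a difference between the separate, relaxed molecules of the two sides: right-hand side less left-hand side; reaction energies are ranked with their signs, the more negative being the lower, and not ranked at 1.0 kcal/mol or less apart.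

The trifluoromethyl member's reaction energy at M06-2X/def2-TZVP amounts to -64.7 kcal/mol, the methyl member's to -56.8 kcal/mol, so that the trifluoromethyl member lies 7.9 kcal/mol lower.

For the reaction energy at ωB97M-V/def2-TZVP the calculation returns -66.8 kcal/mol for the trifluoromethyl member and -59.0 kcal/mol for the methyl member: the trifluoromethyl member is lower in reaction energy by 7.8 kcal/mol.

The methyl member's reaction energy less the trifluoromethyl member's equals the energy of an exchange on paper, in which the methyl member's reaction runs forwards and the trifluoromethyl member's backwards.

Putting ωB97M-V/def2-TZVP in place of M06-2X/def2-TZVP shifts the trifluoromethyl member's reaction energy by -2.1 kcal/mol and the methyl member's by -2.2 kcal/mol; the difference was +7.9 kcal/mol and becomes +7.8 kcal/mol: a change of 0.1 kcal/mol.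

For this class the count runs over 570 pairs, which draw on 377 reactions: one reaction energy shifts by 2.8 kcal/mol and a pair's difference by 0.3 kcal/mol (median sizes); in eight pairs out of ten the difference changes by 0.7 kcal/mol at most; ranking is possible at M06-2X/def2-TZVP for 473 pairs: at ωB97M-V/def2-TZVP the ranking comes out the same in 444, opposite in none, too close to call in 29; this pair was itself counted.

Looking ahead to the next pair of this class, the difference at M06-2X/def2-TZVP serves as the estimate at ωB97M-V/def2-TZVP, to within 0.7 kcal/mol eight times out of ten; the ranking is kept in 444 of 473 ranked pairs; the 0.3 kcal/mol of a difference compares with 2.8 kcal/mol for a reaction energy on its own: at least double; the 0.7 kcal/mol reflects how the differences scatter, not how accurate either level is.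

This pair's own difference changes by 0.1 kcal/mol between the two settings, within the rule's 0.7 kcal/mol; the trifluoromethyl member stays the lower member, at M06-2X/def2-TZVP and at ωB97M-V/def2-TZVP.

How often such an estimate holds was counted on some computed cases of the class; for further cases it may hold less often.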